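`CC[C@@:3]1(c2ccncc2)[CH2:6][C:4](=O)[O:7]1>>CC[C:3](c1ccncc1)=[CH2:6].O=[C:4]=[O:7]`

`CC[C@@:3]1(C2CC2)[CH2:6][C:4](=O)[O:7]1>>CC[C:3](C1CC1)=[CH2:6].O=[C:4]=[O:7]`

The two reactions shown share their class: either one, taken from left to right as drawn, is a loss of carbon dioxide from a beta-lactone ([2+2] cycloreversion to an alkene).

The single change between the two structures is the group on C3: a 4-pyridyl group in the 4-pyridyl member, a cyclopropyl group in the cyclopropyl member. The left-hand side of each reaction holds one molecule, a beta-lactone whose four-membered ring runs through C3, C6, C4 and O7. C4 is the carbonyl carbon of that ring, and C3 is the ring carbon bonded to O7 and C6. The right-hand side holds two molecules, an alkene and carbon dioxide. In both reactions the C6-C4 bond breaks and the C3-O7 bond breaks, two opposite edges of the ring. C6-C3 rises to a double bond, that of the alkene, and O7-C4 rises to a double bond, one of the two in carbon dioxide. The alkene contains C3 and C6; carbon dioxide contains C4 and O7. On both sides the changed group is bonded directly to C3, an atom whose bonds change: on the left-hand side to a ring carbon of the lactone, on the right-hand side to an alkene carbon. The ring nitrogen of the 4-pyridyl group stands further off, opposite the carbon bonded to C3.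

The four numbers rest on the structures optimised in the gas phase; right-hand side less left-hand side, taken between the separate, relaxed molecules of the two sides: that is either member's reaction energy; what is compared throughout is the electronic reaction energy at B3LYP-D3(BJ)/def2-SVP; a difference of 1.0 kcal/mol or less is too close to call; above that, the lower reaction energy is the more negative or less positive one.

The 4-pyridyl member has a reaction energy of -7.8 kcal/mol in the gas phase, the cyclopropyl member one of -4.7 kcal/mol, so that the 4-pyridyl member lies 3.1 kcal/mol lower.

In a conductor-like polarizable continuum model of acetonitrile, -5.2 kcal/mol is computed as the reaction energy of the 4-pyridyl member, -2.0 kcal/mol as that of the cyclopropyl member: the 4-pyridyl member is lower in reaction energy by 3.2 kcal/mol.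

The difference, the cyclopropyl member's reaction energy less the 4-pyridyl member's, is itself a reaction energy: that of a formal exchange, the cyclopropyl member's reaction run forwards and the 4-pyridyl member's run backwards.

From the gas phase to the conductor-like model of acetonitrile, +2.6 kcal/mol is the shift of the 4-pyridyl member's reaction energy and +2.7 kcal/mol that of the cyclopropyl member's; with its sign, the difference is +3.1 kcal/mol before and +3.2 kcal/mol after the change, 0.1 kcal/mol apart.

In this class, where 196 pairs of 106 reactions are counted, a pair's difference changes by a median of 0.6 kcal/mol, against 2.7 kcal/mol for a reaction energy alone, both as sizes; in eight pairs out of ten the change is 1.0 kcal/mol or less; a lower member is named in the gas phase in 140 pairs; in the conductor-like model of acetonitrile that member stays lower in 120, gives way in none, and the call is too close in 20; this pair was itself counted.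

If the pair is a new one of this class, take the difference in the conductor-like model of acetonitrile to be its value in the gas phase: within 1.0 kcal/mol of that value eight times out of ten; of the 140 ranked pairs the ranking survives in 120; single reaction energies are shifted at least twice as much, 2.7 kcal/mol against 0.6 kcal/mol in the median; the 1.0 kcal/mol reflects how the differences scatter, not how accurate the continuum model is.

For this pair the rule is off by 0.1 kcal/mol, a miss within the 1.0 kcal/mol that covers eight pairs in ten; the ranking is the same both times: the 4-pyridyl member lies lower in the gas phase and in the conductor-like model of acetonitrile.

How often such an estimate holds was counted on some computed cases of the class; for further cases it may hold less often.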